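Let us start with what is drawn. One partner, `[CH:8]#[N+:2][NH-:9]`, is a chain of three heavy atoms: C8 carries one hydrogen, the central N2 bears the formal positive charge, and N9 carries one hydrogen and the formal negative charge. The other partner, `[CH:6]#[C:4]B(OC)OC`, is a terminal alkyne. C4 holds the boron atom with its two methoxy groups, and C6 holds only a hydrogen. Two bonds form: C8-C4 closes, and N9-C6 closes. The product `COB(OC)[c:4]1[cH:8][n:2][nH:9][cH:6]1` is a five-membered ring with the boron group on C4, between C8 and C6.

Before any number goes on the board, we recall what one would expect from the structures alone. The forecaster reasoned that the unsubstituted three-atom partner should be among the reactive ones. It reasoned that the empty orbital on boron would pull down the unoccupied orbitals of the alkyne, so that the partners should mix well. The forecaster thought that joining C8 to the boron-bearing carbon might cost something against the other orientation. It also expected the stabilisation of the complex to be paid back on the way up. For the reaction energy, the forecaster argued that two pi bonds would turn into two sigma bonds and that the ring should gain extra stabilisation, so the step should release a great deal of energy.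

Now we need a convention: unless something else is named, an energy here is an electronic energy at ωB97M-V/def2-TZVP on geometries from B3LYP-D3(BJ)/def2-SVP in the gas phase, and a barrier is counted from the complex of the two partners. For this saddle point the calculation gives a barrier of 9.8 kcal/mol in electronic energy above the complex of the two partners at ωB97M-V/def2-TZVP//B3LYP-D3(BJ)/def2-SVP in the gas phase. On the height of the climb, the blind forecast of 14.0 kcal/mol for the barrier in electronic energy above the complex of the two partners at ωB97M-V/def2-TZVP//B3LYP-D3(BJ)/def2-SVP in the gas phase came out 4.2 kcal/mol too high. The far end of the path lies at a -104.3 kcal/mol reaction energy in electronic energy between the minima at the two ends of the path at ωB97M-V/def2-TZVP//B3LYP-D3(BJ)/def2-SVP in the gas phase. The blind forecast of -87.0 kcal/mol for the reaction energy in electronic energy between the minima at the two ends of the path at ωB97M-V/def2-TZVP//B3LYP-D3(BJ)/def2-SVP in the gas phase came out 17.3 kcal/mol too high.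

Next we walk through the kinds of energy. With zero-point energy we write down a barrier of 10.5 kcal/mol in electronic energy with zero-point energy above the complex of the two partners at ωB97M-V/def2-TZVP//B3LYP-D3(BJ)/def2-SVP in the gas phase. Then comes a barrier of 9.3 kcal/mol in enthalpy above the complex of the two partners at ωB97M-V/def2-TZVP//B3LYP-D3(BJ)/def2-SVP in the gas phase. The harmonic treatment yields a barrier of 13.4 kcal/mol in free energy (harmonic, 1 atm) above the complex of the two partners at ωB97M-V/def2-TZVP//B3LYP-D3(BJ)/def2-SVP in the gas phase. Treating the low modes differently, we get a barrier of 12.2 kcal/mol in free energy (low modes after Grimme, 1 atm) above the complex of the two partners at ωB97M-V/def2-TZVP//B3LYP-D3(BJ)/def2-SVP in the gas phase. The standard state of a free energy for dissolved species is a fixed reference concentration in place of a fixed reference pressure. With that change we find a barrier of 12.2 kcal/mol in free energy (low modes after Grimme, 1 M) above the complex of the two partners at ωB97M-V/def2-TZVP//B3LYP-D3(BJ)/def2-SVP in the gas phase.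

Now the same geometries at other levels: with the saddle point and the minima on both sides kept as optimised at B3LYP-D3(BJ)/def2-SVP, the barrier in electronic energy above the complex of the two partners in the gas phase comes to 7.7 kcal/mol at B3LYP-D3(BJ)/def2-SVP, 8.0 kcal/mol at B3LYP/6-31G(d), 11.1 kcal/mol at M06-2X/def2-TZVP, 7.2 kcal/mol at PBE0-D3(BJ)/def2-TZVP and 9.8 kcal/mol at ωB97M-V/def2-TZVP. As one shift, set against B3LYP-D3(BJ)/def2-SVP, M06-2X/def2-TZVP//B3LYP-D3(BJ)/def2-SVP raises the barrier, counted from the complex of the two partners, by 3.4 kcal/mol, both in electronic energy in the gas phase. Another: set against B3LYP-D3(BJ)/def2-SVP, PBE0-D3(BJ)/def2-TZVP//B3LYP-D3(BJ)/def2-SVP moves the barrier, counted from the complex of the two partners, by 0.6 kcal/mol, which counts as about the same, both in electronic energy in the gas phase. Finally the medium: going from the gas phase to a conductor-like polarizable continuum model of toluene at B3LYP-D3(BJ)/def2-SVP, in electronic energy, moves the barrier, counted from the complex of the two partners, by 0.8 kcal/mol, which counts as about the same. And for the other solvent, going from the gas phase to a conductor-like polarizable continuum model of acetonitrile at B3LYP-D3(BJ)/def2-SVP, in electronic energy, raises the barrier, counted from the complex of the two partners, by 1.4 kcal/mol.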